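Look at the drawn structures with me: `C(=O)(NCc1cccnc1)CNC(=O)/[CH:3]=[CH:9]/c1c2c(cccc2)ccc1.[CH:2]1=[CH:6][CH:7]=[CH:5]C1>>c1c2c(ccc1)c(ccc2)[C@H:9]1[C@@H:2]2C[C@@H:5]([CH:7]=[CH:6]2)[C@@H:3]1C(NCC(=O)NCc1cnccc1)=O`. What do you see on the left? The substrate has the double bond C3-C9. C3 carries an amide carbonyl, and C9 carries a naphthyl ring. Behind the amide nitrogen runs a chain with a second amide and a pyridine ring. The other partner, the cyclopentadiene, is a five-membered ring. Its double bonds are C2-C6 and C7-C5, joined by C6-C7.

And what changes on the right? Two bonds form, C9-C2 and C3-C5. C3-C9 turns into a single bond. C2-C6 and C7-C5 each drop to a single bond, and C6-C7 becomes a double bond.

The drawing shows a Diels-Alder reaction.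

Now put yourself in the place of somebody with no computer. The forecaster saw the drawings, the changing bonds, the method and the questions, and no number. How high should the barrier be? The forecaster expected the alkene to be only modestly activated, since nitrogen donation should blunt the pull of the amide carbonyl. The forecaster thought that C9 would have to give up part of its conjugation with the naphthyl ring as it pyramidalized. The forecaster expected the two partners to bind well to each other in the gas phase and to lose much of that contact at the transition state. It concluded that the barrier should lie above one counted from separated partners.

And the two new bonds, how long should they be at the transition state? The forecaster reasoned that the carbonyl would make C9 the electrophilic end and favour early bonding there. It reasoned that the pull of a weak acceptor would be offset by two things at C9. It expected the naphthyl ring with its peri hydrogen to hinder bonding at C9. It expected the same ring to stabilize charge or radical character at C9 if C3 bonded first. It concluded that the transition state should be mildly asynchronous, with C3-C5 the shorter bond and C9-C2 the longer one.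

Time for the calculation.

OrbMol v2 (a neural network potential) supplied energies and structures. The potential stands in for ωB97M-V with def2-TZVPD. A small network trained on like steps at the potential's target DFT level corrected both geometries and energies.

For the energies, barriers are counted from the partners' complex, in gas-phase electronic energy.

How high is the step, then? Here you meet a barrier that comes to 19.4 kcal/mol. The blind forecast of 22.0 kcal/mol for the barrier ended up 2.6 kcal/mol too high. Just one starting arrangement and conformer of the partners was followed.

What about the two sides of the step? The step comes with a -20.3 kcal/mol reaction energy, between the path's two minima.

Now look inside the transition state. GFN2-xTB gave both the charges and the Wiberg bond orders. The two new bonds appear as C9-C2 with a bond order of 0.32 at the transition state and C3-C5 with a bond order of 0.32. In the alkene part you read C3-C9 with a bond order of 1.42. In the diene ring you read C2-C6 with a bond order of 1.45, C6-C7 with a bond order of 1.41 and C7-C5 with a bond order of 1.45.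

How long are the new bonds? The product shows a C9-C2 distance of 1.57 Å at the product end of the path and a C3-C5 distance of 1.57 Å at the product end. Turn to the saddle point and take C9-C2: you find C9-C2 measuring 2.19 Å at the saddle. The forecast of 2.30 Å for C9-C2 turned out 0.11 Å too long. And the other new bond? The transition state has C3-C5 of length 2.20 Å. The guess of 2.18 Å for C3-C5 came out 0.02 Å too short. The carbonyl group on the alkene lies away from the diene (exo), and the other approach is not told here.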